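Notes to self, starting from the drawings. The three-atom partner is `CC(=O)c1cccc([C:4]#[N+:6][S-:5])c1`. Its chain runs C4, N6, S5: C4 is triple-bonded to N6 and carries the aryl ring, N6 bears a formal positive charge, and S5 sits at the end of the chain with a formal negative charge and nothing else on it. The ring carbon bound to C4 and the ring carbon bearing the acetyl group have one ring carbon between them. The other partner is bromoacetylene, `Br[C:8]#[CH:7]`: C7 and C8 are triple-bonded, C7 carries a hydrogen and C8 carries the bromine. So the bromine is all that tells the two alkyne ends apart, while the chain ends are the aryl-bearing C4 and the bare S5.

Each chain end has to reach one alkyne carbon, and there are two ways to pair them. Either way the product holds a five-membered ring with nitrogen and sulfur next to each other. Two triple bonds are drawn in the reactants, C4-N6 and C7-C8, and in the product both of these bonds stand inside the ring. On the substituted carbon at sulfur path, C4-C7 forms and S5-C8 forms, and the bromine ends up on the ring carbon bound to sulfur: `CC(=O)c1cccc([C:4]#[N+:6][S-:5])c1.Br[C:8]#[CH:7]>>CC(=O)c1cccc(-[c:4]2[n:6][s:5][c:8](Br)[cH:7]2)c1`. On the substituted carbon at carbon path, C4-C8 forms and S5-C7 forms, and the bromine ends up on the ring carbon next to the one bearing the aryl ring: `CC(=O)c1cccc([C:4]#[N+:6][S-:5])c1.Br[C:8]#[CH:7]>>CC(=O)c1cccc(-[c:4]2[n:6][s:5][cH:7][c:8]2Br)c1`.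

The forecaster reasoned that the bromine would polarise the triple bond. It reasoned that the empty orbital of the alkyne would be largest on C7. The forecaster thought that the filled orbital of the chain would be largest on sulfur. That pairing should bond S5 to C7 and should leave C4 to close onto C8. The forecaster reasoned that the acetyl group would make C4 a slightly better acceptor toward C8. The forecaster judged that bromine beside the aryl group would count against that path. The sulfur argument should outweigh this objection. The forecaster expected that the substituted carbon at carbon path would have the lower barrier by a narrow margin.

For the energies, what follows is electronic energy at ωB97M-V/def2-TZVP on geometries from B3LYP-D3(BJ)/def2-SVP in the gas phase wherever nothing else is named, with each barrier counted from the separated molecules. On the order of the two barriers, the blind forecast that the substituted carbon at carbon path would have the lower barrier holds: the barrier in electronic energy above the separated molecules at ωB97M-V/def2-TZVP//B3LYP-D3(BJ)/def2-SVP in the gas phase on the substituted carbon at carbon path, 10.7 kcal/mol, is lower than that on the substituted carbon at sulfur path, 12.0 kcal/mol. The blind forecast of 1.5 kcal/mol for the gap by which the substituted carbon at carbon path would lie below the other, both barriers taken in electronic energy above the separated molecules at ωB97M-V/def2-TZVP//B3LYP-D3(BJ)/def2-SVP in the gas phase, came out 0.2 kcal/mol too large, which counts as a hit.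

Now the structures at the two saddle points. By bond order is meant the Wiberg bond order in the IAO basis, at B3LYP-D3(BJ)/def2-SVP. Take the path with bromine at sulfur: C4-C7 stands at 18% of its change in bond order at the transition state of the substituted carbon at sulfur path, and S5-C8 stands at 17% of its change in bond order. C4-C7 and S5-C8 are about equally far along at the transition state of the substituted carbon at sulfur path. Turning to the other pairing, C4-C8 stands at 17% of its change in bond order at the transition state of the substituted carbon at carbon path, and S5-C7 stands at 20% of its change in bond order. At the transition state of the substituted carbon at carbon path, S5-C7 and C4-C8 are about equally far along.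

Back to the barriers: the barrier in electronic energy above the separated molecules at ωB97M-V/def2-TZVP//B3LYP-D3(BJ)/def2-SVP in the gas phase of the substituted carbon at carbon path lies 1.3 kcal/mol below that of the substituted carbon at sulfur path, and the substituted carbon at carbon path is favoured over the substituted carbon at sulfur path, of the paths computed.

How do the two saddle points compare in structure? The mean share of their change in bond order that the two forming bonds have made at the transition state of the substituted carbon at sulfur path, 17%, and that at the transition state of the substituted carbon at carbon path, 18%, are about the same. As for their place on the path, the transition state is early in both paths. The synchronicity at the transition state of the substituted carbon at sulfur path, 0.97, is larger than that at the transition state of the substituted carbon at carbon path, 0.90.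

The products of the two paths come next: the reaction energy in electronic energy between the separate, relaxed molecules of the two sides at ωB97M-V/def2-TZVP//B3LYP-D3(BJ)/def2-SVP in the gas phase on the substituted carbon at sulfur path, -91.7 kcal/mol, and that on the substituted carbon at carbon path, -91.3 kcal/mol, are about the same. Beside the barriers above stand a barrier of 7.9 kcal/mol in electronic energy above the separated molecules at B3LYP-D3(BJ)/def2-SVP in the gas phase on the substituted carbon at sulfur path and a barrier of 6.9 kcal/mol in electronic energy above the separated molecules at B3LYP-D3(BJ)/def2-SVP in the gas phase on the substituted carbon at carbon path.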